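In the step `[BH3-:1][NH3+:9].C/[CH:4]=[N:7]/c1ccc(Cl)cc1>>[BH2:1][NH2:9].C[CH2:4][NH:7]c1ccc(Cl)cc1`, which bonds have to be made and broken, and how high is the barrier? H9-N7 and H1-C4 have to be made; H9-N9 and B1-H1 have to be broken. As drawn, from left to right, this step is a transfer of two hydrogens from an amine borane to an imine. The amine borane `[BH3-:1][NH3+:9]` joins B1 to N9 by a single bond, with a formal negative charge on B1 and a formal positive charge on N9. Each of these two atoms bears three hydrogens: H1 is one of those on B1, and H9 is one of those on N9. The imine `C/[CH:4]=[N:7]/c1ccc(Cl)cc1` has a double bond between C4 and N7. C4 bears a methyl group and one hydrogen; N7 bears a phenyl ring with a chlorine para to N7. H1 passes from B1 to C4, H9 passes from N9 to N7, and C4-N7 drops to a single bond. In the amine `C[CH2:4][NH:7]c1ccc(Cl)cc1`, C4 is now a methylene carbon and N7 bears one hydrogen; in `[BH2:1][NH2:9]`, B1 and N9 each bear two hydrogens and neither carries a formal charge. Geometries from B3LYP-D3(BJ)/def2-SVP; on them electronic energies in the gas phase, barriers from the separated molecules. 3.1 kcal/mol at B3LYP-D3(BJ)/def2-SVP, 11.3 kcal/mol at ωB97M-V/def2-TZVP: this step's barrier moves by +8.2 kcal/mol between the two. The class's own record, 73 steps computed alike: a median move of +7.3 kcal/mol, eight of ten from +6.9 kcal/mol to +8.7 kcal/mol: this step lies inside that span. What to allow for on a next step of this class computed alike: 1.4 kcal/mol around the barrier at B3LYP-D3(BJ)/def2-SVP with the class's median added, as in eight of ten or more of these steps. Taken as it is, this step's barrier at B3LYP-D3(BJ)/def2-SVP misses the one at ωB97M-V/def2-TZVP by 8.2 kcal/mol; with the median added it reads 10.4 kcal/mol and misses by 0.9 kcal/mol: within the allowance. This step does not belong to the 73 steps counted.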